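Question: how high is the barrier of `CC(C)(C)[CH:6]=[C:5]=O.CC(Cl)=[C:2]=[O:9]>>C/C(Cl)=[C:2]1/[C@H:6](C(C)(C)C)[C:5](=O)[O:9]1` at each of the levels applied to one set of optimised structures, and how far does each level shift it?

Two bonds have to be made: C6-C2 forms and C5-O9 forms. In the same step, C6-C5 drops to a single bond and C2-O9 drops to a single bond. Neither of these two breaks outright, and each pair of atoms stays joined in the product. Reading the structures further, C6 carries the tert-butyl group and one hydrogen, and it is a stereocentre in the product as drawn. C5 keeps its own carbonyl oxygen. C2 keeps its double bond to the carbon that bears chlorine and the methyl group, and O9 ends up between C2 and C5. The product therefore contains a four-membered ring of three carbons and one oxygen.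

As drawn, from left to right, this step is a [2+2] cycloaddition of two ketenes to a 4-alkylidene beta-lactone (the diketene type).

The saddle point and the minima on both sides were optimised at B3LYP-D3(BJ)/def2-SVP in the gas phase, and every other level here is a single point on those geometries. Two questions are open. How high does the saddle point stand above the two starting molecules, and what separates the two sides of the reaction? Each level has to answer both.

What follows is electronic energy at B3LYP-D3(BJ)/def2-SVP in the gas phase wherever nothing else is named, with each barrier counted from the separated molecules.

The calculation places the step at a 13.5 kcal/mol barrier in electronic energy above the separated molecules at B3LYP-D3(BJ)/def2-SVP in the gas phase. Between its two sides lies a -39.6 kcal/mol reaction energy in electronic energy between the separate, relaxed molecules of the two sides at B3LYP-D3(BJ)/def2-SVP in the gas phase.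

Three single points remain. What does the first give for the same saddle point? It gives a 21.6 kcal/mol barrier in electronic energy above the separated molecules at B3LYP/6-31G(d)//B3LYP-D3(BJ)/def2-SVP in the gas phase. For the two sides, the result is a -33.4 kcal/mol reaction energy in electronic energy between the separate, relaxed molecules of the two sides at B3LYP/6-31G(d)//B3LYP-D3(BJ)/def2-SVP in the gas phase. Set against B3LYP-D3(BJ)/def2-SVP, B3LYP/6-31G(d)//B3LYP-D3(BJ)/def2-SVP raises the barrier, counted from the separated molecules, by 8.0 kcal/mol, both in electronic energy in the gas phase.

The second single point keeps the basis set of the first. Its answer for the saddle point is a 13.7 kcal/mol barrier in electronic energy above the separated molecules at B3LYP-D3(BJ)/6-31G(d)//B3LYP-D3(BJ)/def2-SVP in the gas phase. The two sides come out with a -40.2 kcal/mol reaction energy in electronic energy between the separate, relaxed molecules of the two sides at B3LYP-D3(BJ)/6-31G(d)//B3LYP-D3(BJ)/def2-SVP in the gas phase. Set against B3LYP-D3(BJ)/def2-SVP, B3LYP-D3(BJ)/6-31G(d)//B3LYP-D3(BJ)/def2-SVP moves the barrier, counted from the separated molecules, by 0.1 kcal/mol, which counts as about the same, both in electronic energy in the gas phase.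

The third single point returns to the basis set of the optimisation and takes another functional. For the saddle point, the calculation now has a 15.3 kcal/mol barrier in electronic energy above the separated molecules at ωB97X-D/def2-SVP//B3LYP-D3(BJ)/def2-SVP in the gas phase. The two sides stand apart by a -44.9 kcal/mol reaction energy in electronic energy between the separate, relaxed molecules of the two sides at ωB97X-D/def2-SVP//B3LYP-D3(BJ)/def2-SVP in the gas phase. Set against B3LYP-D3(BJ)/def2-SVP, ωB97X-D/def2-SVP//B3LYP-D3(BJ)/def2-SVP raises the barrier, counted from the separated molecules, by 1.8 kcal/mol, both in electronic energy in the gas phase.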